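The question: how high is the barrier of the step `CC[C:7](=O)[O:2]/[CH:3]=[N:5]/C(F)F>>CC[C:7](=O)[N:5](C(F)F)[CH:3]=[O:2]`, and what becomes of it when the difluoromethyl group on N5 is replaced by a 3,5-difluorophenyl group, as in `CC[C:7](=O)[O:2]/[CH:3]=[N:5]/c1cc(F)cc(F)c1>>CC[C:7](=O)[N:5](c1cc(F)cc(F)c1)[CH:3]=[O:2]`?

As drawn, the propanoyl group stands on O2 through its carbonyl carbon C7, O2 is bonded to C3, and C3 is double-bonded to N5. The varied group sits directly on N5, an atom that gains a bond. In one member N5 bears a carbon with two fluorines and one hydrogen; in the other it bears a carbon of a benzene ring with fluorines at the two meta positions. Everything else in the two molecules is identical. In the step N5-C7 forms and O2-C7 breaks, C3-O2 rises to a double bond and C3-N5 drops to a single bond. The product carries the propanoyl group and a formyl group on N5.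

The forecaster reasoned that the difference would come from how each group changes the electron availability on N5. It reasoned that the difluoromethyl group would pull purely through the bonds and make N5 a markedly weaker nucleophile. It also thought that this group could return no electron density to a nitrogen turning positive. The forecaster expected the 3,5-difluorophenyl group to withdraw too, but mostly at longer range through its meta fluorines; the ring should still be able to donate into N5 as the new bond to C7 develops. The forecaster concluded that the 3,5-difluorophenyl member would have the lower barrier. It guessed a size for the gap between the two members as well.

The level is ωB97M-V/def2-TZVP//B3LYP-D3(BJ)/def2-SVP in the gas phase, the energies are given in electronic energy and a barrier is counted from the reactant at its lowest located minimum, unless something else is named. Concerning the two barriers, the blind forecast that the 3,5-difluorophenyl member would have the lower barrier holds: the barrier in electronic energy above the reactant at its lowest located minimum at ωB97M-V/def2-TZVP//B3LYP-D3(BJ)/def2-SVP in the gas phase for the 3,5-difluorophenyl member, 23.7 kcal/mol, is lower than that for the difluoromethyl member, 25.3 kcal/mol. The blind forecast of 2.5 kcal/mol for the gap by which the 3,5-difluorophenyl member would lie below the other, both barriers taken in electronic energy above the reactant at its lowest located minimum at ωB97M-V/def2-TZVP//B3LYP-D3(BJ)/def2-SVP in the gas phase, came out 0.9 kcal/mol too large, which counts as a hit. Stated as a difference between the members, the barrier in electronic energy above the reactant at its lowest located minimum at ωB97M-V/def2-TZVP//B3LYP-D3(BJ)/def2-SVP in the gas phase of the 3,5-difluorophenyl member lies 1.6 kcal/mol below that of the difluoromethyl member.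

The transition states come next. By bond order is meant the Wiberg bond order in the IAO basis, at B3LYP-D3(BJ)/def2-SVP. The varied group stands on N5, and the bond to look at is N5-C7, then O2-C7, the bond that breaks. Set side by side, the two members are about the same in the mean share of their change in bond order that the two forming and breaking bonds have made, the share of its change in bond order that N5-C7 has made, the share of its change in bond order that O2-C7 has made and the synchronicity, all at the transition state. Within the one member, at the transition state of the difluoromethyl member, O2-C7 is further along than N5-C7. As for the place of the saddle point along the path, the transition state is central in both members.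

The step ends at the product, and there the reaction energy in electronic energy between the reactant and the product, each at its lowest located minimum at ωB97M-V/def2-TZVP//B3LYP-D3(BJ)/def2-SVP in the gas phase for the difluoromethyl member, -10.9 kcal/mol, is lower than that for the 3,5-difluorophenyl member, -9.7 kcal/mol. Beside the barriers above stands a second pair: the barrier in electronic energy above the reactant at its lowest located minimum at B3LYP-D3(BJ)/def2-SVP in the gas phase for the difluoromethyl member, 22.6 kcal/mol, is higher than that for the 3,5-difluorophenyl member, 21.1 kcal/mol.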